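`[CH2:9]=[N+:5]=[N-:4].c1coc([C:6]#[CH:3])n1>>c1coc([C:6]2=[CH:3][N:4]=[N:5][CH2:9]2)n1`

`[CH2:9]=[N+:5]=[N-:4].N#CC[C:6]#[CH:3]>>N#CC[C:6]1=[CH:3][N:4]=[N:5][CH2:9]1`

Each of the two reactions drawn here, read from left to right, is a 1,3-dipolar cycloaddition of a diazo compound to an alkyne.

The single change between the two structures is the group on C6 of the alkyne. The oxazol-2-yl member carries there a five-membered oxazole ring, which holds one oxygen and one nitrogen and is joined through the ring carbon between them. The cyanomethyl member carries a methylene group bearing a cyano group. The other partner is diazomethane in both reactions: its carbon C9 is bonded to the central nitrogen N5, which is bonded to the terminal nitrogen N4, and N5 bears the formal positive charge, N4 the formal negative one. Each alkyne is terminal, with C3 bearing a hydrogen. Two bonds form, C9-C6 and N4-C3. C9-N5 drops to a single bond and C6-C3 drops to a double bond. The changed group therefore stands directly on an atom that gains a bond, and C3, the other alkyne carbon, is its next neighbour but one. Each product is a five-membered ring of C3, C6, C9, N5 and N4, in which C9 is a methylene carbon and N5-N4 is drawn as a double bond.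

Each structure is the one optimised in the gas phase, and the solvent model is laid on it by a single point; the barriers are told in electronic energy, all of them at B3LYP-D3(BJ)/def2-SVP; either member's barrier starts from the separated molecules; gaps of 1.0 kcal/mol or less are left uncalled.

For the oxazol-2-yl member the barrier in the gas phase is 8.0 kcal/mol, for the cyanomethyl member it is 11.5 kcal/mol; the oxazol-2-yl member's is the lower by 3.5 kcal/mol.

The oxazol-2-yl member's barrier stands at 9.2 kcal/mol and the cyanomethyl member's at 12.7 kcal/mol in a conductor-like polarizable continuum model of toluene: the oxazol-2-yl member has the lower one, by 3.5 kcal/mol.

Between the gas phase and the conductor-like model of toluene the two barriers move by +1.2 kcal/mol (the oxazol-2-yl member) and +1.2 kcal/mol (the cyanomethyl member): taken as the cyanomethyl member's barrier less the oxazol-2-yl member's, the gap is +3.5 kcal/mol before the change and after, no move to the tenth.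

With 326 pairs of 312 reactions of this class counted, by size, the median move is 0.9 kcal/mol for a barrier and 0.3 kcal/mol for a gap, and eight gaps of ten move by 0.7 kcal/mol or less; where the gap is called in the gas phase, in 225 pairs, the order holds in the conductor-like model of toluene in 211, turns in none and is too close to call in 14; this pair is one of those counted.

If a further pair of this class is in question, the gap in the gas phase stands for the gap in the conductor-like model of toluene, give or take 0.7 kcal/mol in eight cases of ten; against a gap's 0.3 kcal/mol, a barrier's own median move is 0.9 kcal/mol: twice as much or more; these numbers are on the change of medium alone, not on how true the continuum model is.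

This pair's own move of the gap, 0.0 kcal/mol, lies within the 0.7 kcal/mol of eight in ten; and the order stands: the lower barrier is the oxazol-2-yl member's in the gas phase and in the conductor-like model of toluene.

How often such an estimate holds was counted on some computed cases of the class; for further cases it may hold less often.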